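`C1CC1[NH2+:1][BH3-:8].C/[N:3]=[CH:4]/C1CC1`

Question: to make H1-N3 and H8-C4 and to break H1-N1 and B8-H8 in `C1CC1[NH2+:1][BH3-:8].C/[N:3]=[CH:4]/C1CC1>>C1CC1[NH:1][BH2:8].C[NH:3][CH2:4]C1CC1`, what barrier does the step face, and what margin belongs on a further step of the class?

The step drawn here, read from left to right, is a transfer of two hydrogens from an amine borane to an imine.

In the amine borane `[BH3-:8][NH2+:1]C1CC1`, N1 bears a three-membered carbon ring, H1 and one further hydrogen, and it holds a formal positive charge. B8, bonded to N1, bears H8 and two further hydrogens, and it holds a formal negative charge. The imine `C/[N:3]=[CH:4]/C1CC1` has a double bond between C4 and N3; N3 bears a methyl group, and C4 bears one hydrogen and a second three-membered carbon ring.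

H8 leaves B8 for C4, H1 leaves N1 for N3, and C4-N3 drops to a single bond. In `[BH2:8][NH:1]C1CC1`, N1 now bears one hydrogen and B8 two, and both atoms are formally neutral. In the amine `C[NH:3][CH2:4]C1CC1`, N3 now bears the former H1 and the methyl group, and C4 bears the former H8, its original hydrogen and the ring.

In this class two molecules meet at the saddle point; its barriers here are measured from the separated molecules, at B3LYP-D3(BJ)/def2-SVP, on that level's own geometries and harmonic frequencies, each gas ideal at 1 atm, 298.15 K. A free energy of activation holds more than the electronic barrier: the changes in zero-point energy and thermal enthalpy, and the entropy change times minus the temperature. This step has an electronic barrier of 7.0 kcal/mol; in free energy it stands at 17.3 kcal/mol: a correction of +10.3 kcal/mol. +13.0 kcal/mol is the entropy term by itself: where two molecules moved and turned freely, one unit does so at the saddle point, and the rest has become vibration. The class is counted over 122 steps: their median correction is +10.4 kcal/mol, and four in five of them fall between +9.2 kcal/mol and +11.7 kcal/mol; the step told here lies inside that range. Expect a further step's barrier in free energy to be its electronic barrier plus 10.4 kcal/mol, with a margin of 1.3 kcal/mol, as in at least four of five counted steps of the class. 7.0 kcal/mol plus 10.4 kcal/mol makes 17.4 kcal/mol; computed: 17.3 kcal/mol; the gap, 0.1 kcal/mol, lies inside the margin. On the same geometries the more reliable ωB97M-V/def2-TZVP gives this step an electronic barrier of 14.2 kcal/mol.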